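The reactant `C[N:5]1[C:1](=[O:7])[C:6](=[O:10])[CH:4]=[C:8]1c1cccc(C#N)c1` is built on a five-membered ring of one nitrogen and four carbons. N5 bears a methyl group and is bonded to the carbonyl carbon C1 on one side and to C8 on the other. C1 carries O7 and is joined to a second carbonyl carbon, C6, which carries O10, so the two carbonyl groups stand next to each other in the ring. C6 is bonded to C4, the one ring carbon with a hydrogen, and C4 is joined to C8 by the ring's only carbon-carbon double bond. C8 carries a phenyl ring with a cyano group at its meta position.

The reaction as drawn is `C[N:5]1[C:1](=[O:7])[C:6](=[O:10])[CH:4]=[C:8]1c1cccc(C#N)c1>>C/[N:5]=[C:8](\c1cccc(C#N)c1)[CH:4]=[C:6]=[O:10].[C-:1]#[O+:7]`.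

Read from left to right, it takes one carbon and one oxygen out of the ring: C1 leaves with O7 as carbon monoxide, and the other fragment keeps every remaining atom of the reactant. C1 has N5, C6 and O7 as neighbours and keeps only O7, so N5-C1 and C1-C6 break. Two bonds break and none forms, and one molecule gives two. What remains is an open chain running from the methyl group on N5 through C8 and C4 to C6 and O10. N5 and C6 have each lost a bond to C1, and the chain makes up for both: N5-C8 rises to a double bond, C6-C4 rises to a double bond, and C4-C8 drops to a single bond. The chain therefore bears an imine at one end and a ketene at the other. C6-O10 is drawn double on both sides of the arrow. C1-O7 rises to a triple bond, drawn with a formal negative charge on C1 and a formal positive charge on O7.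

Energies are electronic, at B3LYP-D3(BJ)/def2-SVP; the barrier is counted from the minimum at the reactant end of the path; each number in a solvent rests on single points at the gas-phase geometries and is set against the gas phase; 0.5 kcal/mol or less counts as about the same. Ring opening with release of carbon monoxide meets a barrier of 44.5 kcal/mol in the gas phase in the calculation. Acetonitrile raises the barrier by 5.5 kcal/mol in the conductor-like model and raises it by 7.2 kcal/mol in SMD. Toluene raises the barrier by 2.9 kcal/mol in the conductor-like model and raises it by 4.7 kcal/mol in SMD. Acetonitrile leaves the barrier 2.6 kcal/mol above where toluene leaves it, both in the conductor-like model. By charge is meant the IAO charge. The labelled atoms are the ring atoms N5, C1, C6, C4 and C8 of the reactant with the carbonyl oxygens O7 and O10; at them N5-C1 and C1-C6 break, N5-C8 and C6-C4 rise to double bonds, C4-C8 drops to a single bond, and C1-O7 rises to a triple bond. Signs aside, the labelled atoms bear 0.13 e less charge at the transition state than at the reactant end of the path. In every 100 steps computed alike whose labelled atoms bear over 0.10 e less charge, signs aside, at the transition state, acetonitrile in the conductor-like model lowers the barrier in 31, raises it in 34 and leaves it about the same in 35: this step belongs to the 34 with the higher barrier; in SMD acetonitrile raises this step's barrier.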